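In `Br[c:3]1[cH:2][cH:5]o[cH:8]1` a bromine atom sits on C3, next to the reacting carbon C8, while C5 and C8 both flank the ring oxygen. In `C[C:7](C=O)=[CH2:6]` the carbon C7 carries a methyl group and the aldehyde group, and C6 is an unsubstituted methylene end. The product `C[C@@:7]1(C=O)[C@@H:8]2O[C@@H:5]([CH:2]=[C:3]2Br)[CH2:6]1` shows what must happen: C5-C6 forms and C8-C7 forms, C2-C3 rises to a double bond, and C6-C7 drops to a single bond. The reacting atoms form a ring of six at the transition state, which is exo with the enal s-cis. C7 ends up bearing four carbon substituents, and the oxygen bridges C5 and C8.

The forecaster reasoned that the furan would have to give up its delocalisation while the new bonds are still undeveloped. It reasoned that the aldehyde group should help by bringing down the empty orbital of the alkene, but that the methyl group on the same carbon would work against this by donating electron density. The bromine was thought to be a weakly withdrawing group on the diene, which should push the climb up somewhat. For the reaction energy, the forecaster argued that turning two pi bonds into two sigma bonds should pay, but that the lost delocalisation of the furan would eat into the gain.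

A convention is needed at this point: what follows is electronic energy at ωB97M-V/def2-TZVP on geometries from B3LYP-D3(BJ)/def2-SVP in the gas phase wherever nothing else is named, with each barrier counted from the separated molecules. For this saddle point the calculation finds a barrier of 21.4 kcal/mol in electronic energy above the separated molecules at ωB97M-V/def2-TZVP//B3LYP-D3(BJ)/def2-SVP in the gas phase. On the height of the climb, the blind forecast of 20.0 kcal/mol for the barrier in electronic energy above the separated molecules at ωB97M-V/def2-TZVP//B3LYP-D3(BJ)/def2-SVP in the gas phase lies 1.4 kcal/mol under the calculated value and counts as a hit. The two sides of the equation are linked by a reaction energy in electronic energy between the separate, relaxed molecules of the two sides at ωB97M-V/def2-TZVP//B3LYP-D3(BJ)/def2-SVP in the gas phase that comes to -12.9 kcal/mol. The blind forecast of -11.0 kcal/mol for the reaction energy in electronic energy between the separate, relaxed molecules of the two sides at ωB97M-V/def2-TZVP//B3LYP-D3(BJ)/def2-SVP in the gas phase lies 1.9 kcal/mol over the calculated value and counts as a hit.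

The same saddle point can be quoted in other kinds of energy. Adding the vibrational ground state yields a barrier of 22.7 kcal/mol in electronic energy with zero-point energy above the separated molecules at ωB97M-V/def2-TZVP//B3LYP-D3(BJ)/def2-SVP in the gas phase. Next in line stands a barrier of 22.0 kcal/mol in enthalpy above the separated molecules at ωB97M-V/def2-TZVP//B3LYP-D3(BJ)/def2-SVP in the gas phase. The harmonic free energy comes out as a barrier of 36.1 kcal/mol in free energy (harmonic, 1 atm) above the separated molecules at ωB97M-V/def2-TZVP//B3LYP-D3(BJ)/def2-SVP in the gas phase. In the treatment of low modes after Grimme, the entropy of each vibration is interpolated between that of a harmonic oscillator and that of a free rotor, the softer vibrations lying closer to the rotor, while zero-point energy and enthalpy stay harmonic. With that treatment one obtains a barrier of 36.5 kcal/mol in free energy (low modes after Grimme, 1 atm) above the separated molecules at ωB97M-V/def2-TZVP//B3LYP-D3(BJ)/def2-SVP in the gas phase. Changing the standard state as well leaves a barrier of 34.6 kcal/mol in free energy (low modes after Grimme, 1 M) above the separated molecules at ωB97M-V/def2-TZVP//B3LYP-D3(BJ)/def2-SVP in the gas phase.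

The remaining choice is the starting point of the count. Taken from the complex, the computed value is a barrier of 23.8 kcal/mol in electronic energy above the complex of the two partners at ωB97M-V/def2-TZVP//B3LYP-D3(BJ)/def2-SVP in the gas phase. In free energy the same zero leads to a barrier of 27.8 kcal/mol in free energy (harmonic, 1 atm) above the complex of the two partners at ωB97M-V/def2-TZVP//B3LYP-D3(BJ)/def2-SVP in the gas phase. At the level of the geometries, counted from the complex of the two partners the barrier in electronic energy at B3LYP-D3(BJ)/def2-SVP in the gas phase is 4.2 kcal/mol higher than counted from the separated molecules. One caution: in a basis of this size each partner borrows the other's basis functions once the two are close, which lowers the complex and the transition state by a few kcal/mol against the separated molecules (basis-set superposition).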